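`C[C:4]1=[C:6](c2ccccc2F)[CH2:8][O:7][S@:2](=O)[CH2:9]1`

The ring as drawn has six atoms: C4, C6, C8, O7, S2 and C9, in that order around it. C4 carries a methyl group and C6 carries a phenyl ring with a fluorine on the carbon next to the point of attachment; a double bond joins C4 to C6. C8 is a methylene group lying between C6 and O7, and C9 is a methylene group lying between C4 and S2. S2 is a stereocentre: it holds O7 and C9 in the ring and one further oxygen outside it, doubly bonded. So the sulfur and O7 stand next to each other, and each of them has a methylene neighbour.

The reaction as drawn is `C[C:4]1=[C:6](c2ccccc2F)[CH2:8][O:7][S@:2](=O)[CH2:9]1>>C[C:4]([C:6](c1ccccc1F)=[CH2:8])=[CH2:9].O=[S:2]=[O:7]`. The step drawn here, read from left to right, is a retro-hetero-Diels-Alder loss of sulfur dioxide from a sultine to a diene. Two bonds break, C9-S2 and C8-O7, and that cuts the ring into two molecules. One holds S2, O7 and the outer oxygen. The other, the diene `[CH2:9]=[C:4](C)[C:6](=[CH2:8])c1ccccc1F`, holds the chain C9, C4, C6, C8 with a methylene end at each terminus; the methyl group stays on C4 and the fluorinated phenyl ring stays on C6. Read from the drawing, C4-C6 drops to a single bond. C9-C4 rises to a double bond, C6-C8 rises to a double bond, and O7-S2 rises to a double bond. The reacting atoms form a ring of six atoms at the transition state, with an endo shape.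

Now to the path, and to C9-S2 and C8-O7 along it. What follows is electronic energy at B3LYP-D3(BJ)/def2-SVP in the gas phase wherever nothing else is named, with each barrier counted from the minimum at the reactant end of the path. Bond orders are Wiberg bond orders in the IAO basis. How long are C9-S2 and C8-O7 near the start of the stretch in which the bonds change, and where does the energy stand there? 2% into the stretch of the path in which the bonds change, the electronic energy at B3LYP-D3(BJ)/def2-SVP in the gas phase stands at 3.4 kcal/mol above the minimum at the reactant end of the path; C9-S2 is 1.97 Å long (bond order 0.75), C8-O7 is 1.48 Å long (0.88).

Where does the transition state lie? The transition state comes at 41% of the stretch of the path in which the bonds change. The bonds to look at there are C9-S2 and C8-O7. 41% into the stretch of the path in which the bonds change, the electronic energy at B3LYP-D3(BJ)/def2-SVP in the gas phase stands at 16.6 kcal/mol above the minimum at the reactant end of the path; C9-S2 is 2.22 Å long (bond order 0.45), C8-O7 is 2.01 Å long (0.37). At 41% of that stretch the path is not yet at its end: the energy there lies 10.0 kcal/mol above the minimum at the product end of the path. The step has a reaction energy in electronic energy between the minima at the two ends of the path at B3LYP-D3(BJ)/def2-SVP in the gas phase that comes to 6.6 kcal/mol.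

How far have the two breaking bonds changed at the transition state, measured by bond order? The two breaking bonds have made 54% of their change in bond order at the transition state, on average: by that measure (under 40% early, over 60% late) it is central; where it lies on the way, in per cent of the stretch, is another measure. Along the path the bonds change in one stage.

How high is the barrier of this step? The calculation finds a barrier in electronic energy above the minimum at the reactant end of the path at B3LYP-D3(BJ)/def2-SVP in the gas phase that comes to 16.6 kcal/mol. Beside it stands a barrier in electronic energy above the minimum at the reactant end of the path at ωB97M-V/def2-TZVP//B3LYP-D3(BJ)/def2-SVP in the gas phase that comes to 21.2 kcal/mol.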